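Student: How high is the barrier when the hydrogen in `C[CH-:1]/[NH+:6]=[N:4]\[CH:9](C)C` moves across to the carbanion carbon, and what does the transition state look like?

Tutor: Let us begin with what a forecaster could see, and what stayed hidden. A forecaster was shown the two structures, the bonds that change, the method and the medium, and the questions. No energy, no length and no bond order from the calculation was available to it.

The structures themselves say a good deal. In the reactant, C1 carries a formal negative charge and its neighbour N6 a formal positive one. N6 is drawn doubly bonded to N4, and N4 holds C9, a carbon with two methyl groups and the hydrogen H9. In the product `C[CH2:1][NH:6][N:4]=[C:9](C)C` both formal charges are gone. C9-H9 breaks and C1-H9 forms. The double bond is now drawn between C9 and N4, while N6 and N4 are joined by a single bond. The whole change, with labels, is `C[CH-:1]/[NH+:6]=[N:4]\[CH:9](C)C>>C[CH2:1][NH:6][N:4]=[C:9](C)C`. The reacting atoms C1, N6, N4, C9 and H9 form a ring of five at the transition state.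

Now the reasoning from the structures alone. The forecaster reasoned that the carbanion carbon should act as a very strong internal base. It thought that the bond from C9 to the hydrogen would be weakened, because its loss would create a new carbon-nitrogen double bond. The forecaster argued that removing the charge separation should make the step strongly exothermic. It reasoned that the small ring would force a bent transfer and that this would keep the barrier from vanishing, but that the driving force should dominate. The forecaster concluded that the barrier should therefore be easy to cross. Because of the expected release of energy, the forecaster inferred that the transition state should lie early. The breaking bond was expected to be only slightly stretched, and the forming bond was expected to be still long.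

Next, what the calculation gives, starting with geometry. The saddle point has a single imaginary frequency of 1487i cm-1, and it shows 1.55 Å for C1-H9 and 1.44 Å for C9-H9 at the transition state. For reference, the calculation gives C9-H9 measuring 1.12 Å at the reactant end of the path and C1-H9 measuring 1.11 Å at the product end of the path.

How far have the bonds changed at that point? A word on terms: by bond order is meant the Wiberg bond order in the IAO basis, by charge the IAO charge, at B3LYP-D3(BJ)/def2-SVP. The calculation gives C9-H9 with a bond order of 0.49 at the transition state and C1-H9 with a bond order of 0.43. In terms of progress, the two forming and breaking bonds have made 46% of their change in bond order on average. As for the sequence, along the path C9-H9 and C1-H9 change together, and the path has a single stage. The skeleton takes part too, and the calculation gives C9-N4 with a bond order of 1.32 at the transition state and N6-N4 with a bond order of 1.31.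

Is the moving hydrogen strongly charged? The calculation gives H9 with a charge of 0.06 e and C1 with a charge of -0.16 e.

Now the energies, and the convention comes before them: the level is ωB97M-V/def2-TZVP//B3LYP-D3(BJ)/def2-SVP in the gas phase and the energies are given in electronic energy, unless something else is named; a barrier is counted from the minimum at the reactant end of the path. The calculation gives a reaction energy of -24.2 kcal/mol in electronic energy between the minima at the two ends of the path at ωB97M-V/def2-TZVP//B3LYP-D3(BJ)/def2-SVP in the gas phase. For the climb it gives a 28.6 kcal/mol barrier in electronic energy above the minimum at the reactant end of the path at ωB97M-V/def2-TZVP//B3LYP-D3(BJ)/def2-SVP in the gas phase. Two other methods were tried as a check: on this one geometry the barrier in electronic energy above the minimum at the reactant end of the path in the gas phase comes to 28.9 kcal/mol at B3LYP-D3(BJ)/def2-SVP, 30.7 kcal/mol at M06-2X/def2-TZVP and 28.6 kcal/mol at ωB97M-V/def2-TZVP.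

That leaves the comparison, item by item. On the forming bond: the blind forecast of 1.50 Å for C1-H9 at the transition state came out 0.05 Å too short, which counts as a hit. On the breaking bond: the forecast of 1.30 Å for C9-H9 came out 0.14 Å too short, which counts as a hit. On the place of the saddle point along the path: the blind forecast that the transition state would be early does not hold: the transition state is central. On the barrier: the blind forecast of 9.0 kcal/mol for the barrier in electronic energy above the minimum at the reactant end of the path at ωB97M-V/def2-TZVP//B3LYP-D3(BJ)/def2-SVP in the gas phase came out 19.6 kcal/mol too low.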